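`CC(=O)[C:10]1=[C:5](C)[N:4](c2ccccc2)[C:3](=[O:1])[C:9]1=[O:6]`

The bonds to be broken are N4-C3 and C3-C9, and the reaction that removes them is drawn as `CC(=O)[C:10]1=[C:5](C)[N:4](c2ccccc2)[C:3](=[O:1])[C:9]1=[O:6]>>CC(=O)[C:10](/[C:5](C)=[N:4]/c1ccccc1)=[C:9]=[O:6].[C-:3]#[O+:1]`. As drawn, from left to right, this step is a loss of carbon monoxide from a pyrrole-2,3-dione to an imidoylketene.

The reactant is a five-membered ring of N4, C3, C9, C10 and C5. Within it C3 and C9 are neighbouring carbonyl carbons, C3 doubly bonded to O1 and C9 doubly bonded to O6, and C10 and C5 are joined by the one carbon-carbon double bond of the ring. N4 is the ring nitrogen; it carries a phenyl group and is bonded to C3 and C5. C5 carries a methyl group. C10 carries an acetyl group, whose carbonyl stands outside the ring and has no bond on the list of changes.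

The two breaking bonds both end at C3, so that atom leaves the ring with O1 and nothing else attached. C3-O1, a double bond in the reactant, is a triple bond in the carbon monoxide, which bears a formal negative charge on C3 and a formal positive charge on O1. What remains of the ring is an open chain. In it N4-C5 rises to a double bond, C10-C5 drops to a single bond, and C9-C10 rises to a double bond. New in the product are a ketene unit at C9, which now bears only C10 and O6, and a carbon-nitrogen double bond between C5 and N4, with N4 still bearing its phenyl group.

The geometries come from B3LYP-D3(BJ)/def2-SVP; the barriers, electronic energies in the gas phase, count from the reactant at its lowest located minimum. 45.5 kcal/mol at B3LYP/def2-SVP, 45.3 kcal/mol at B3LYP-D3(BJ)/def2-SVP: this step's barrier moves by -0.2 kcal/mol between the two. Eight of ten of the 125 steps of its class computed alike show a move between -1.1 kcal/mol and -0.2 kcal/mol, with a median of -0.6 kcal/mol: this step lies at the upper edge of that span. The barrier at B3LYP/def2-SVP with the class's median added came within 0.5 kcal/mol of the barrier at B3LYP-D3(BJ)/def2-SVP in eight of ten or more of these steps: allow for as much on a next step of the class. On this step itself 45.5 kcal/mol with the median added gives 44.9 kcal/mol, 0.4 kcal/mol from the 45.3 kcal/mol at B3LYP-D3(BJ)/def2-SVP: within that allowance; taken as it is, the barrier at B3LYP/def2-SVP misses that at B3LYP-D3(BJ)/def2-SVP by 0.2 kcal/mol; this step is itself among the 125 steps counted.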